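What happens in this step, and what barrier does it carry?

Let us take it slowly and start with the groups on the reacting atoms in the reaction as drawn, `C[Si-:6](C)[S@H+:5]C1(C2CC2)CC1>>C[SiH:6](C)[S:5]C1(C2CC2)CC1`.

As drawn, from left to right, this step is a shift of a hydrogen from sulfur to silicon in the Lewis adduct of a silylene with a single thiol molecule, the second half of the insertion into the S-H bond, computed in the gas phase.

In the reactant, Si6 carries two methyl groups and is bonded to S5, which makes three bonds at silicon, and it bears a formal negative charge. S5 bears a formal positive charge and has three partners: Si6, H5 and a carbon of a three-membered ring. That ring carbon is the next atom out from the reacting centre. Besides S5 and its two ring methylene neighbours, it carries a second three-membered ring through a single bond, and it has no hydrogen on it. H5 is the one hydrogen on S5, and Si6 has no hydrogen in the reactant. The S5-H5 bond breaks and the Si6-H5 bond forms in the same step, as H5 passes from S5 to Si6. In the product, Si6 has four bonds, S5 has two, and neither atom bears a formal charge.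

Nothing was optimised in a solvent model: the gas-phase geometries are kept, and the energy in such a model is computed on them as they are; the zero of every barrier is the reactant at its lowest located minimum; the barriers told here are electronic energies, all at B3LYP-D3(BJ)/def2-SVP. In the gas phase this step's barrier is 10.9 kcal/mol; in a conductor-like polarizable continuum model of acetonitrile it is 14.0 kcal/mol: a change of +3.1 kcal/mol. Looking at all 141 counted steps of this class, this change of medium moves the barrier by +3.7 kcal/mol in the median; +2.8 kcal/mol to +4.6 kcal/mol covers eight of ten steps; this step is one of the counted; it lies within that span. With a further step of the class in view, to get the barrier in the conductor-like model of acetonitrile, add 3.7 kcal/mol to the one in the gas phase, the margin being 0.9 kcal/mol, the farthest that the span runs from its median; no error of a continuum model is in that margin, only the spread of the shift. Taking this step as the case, 10.9 kcal/mol plus 3.7 kcal/mol is 14.6 kcal/mol, while the conductor-like model of acetonitrile gives 14.0 kcal/mol, a distance of 0.6 kcal/mol, inside the margin; without the 3.7 kcal/mol of the rule the gap is 3.1 kcal/mol.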